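`c1cc[c:9]([O:1]/[CH:4]=[N:3]/C2CCCC2)cc1>>c1cc[c:9]([N:3](C2CCCC2)[CH:4]=[O:1])cc1`

`Fc1ccccc1/[N:3]=[CH:4]/[O:1][c:9]1ccccc1>>Fc1ccccc1[N:3]([CH:4]=[O:1])[c:9]1ccccc1`

The two reactions drawn here belong to one class: read from left to right, each is a Chapman rearrangement.

Both the cyclopentyl member and the 2-fluorophenyl member share one working core: a phenyl ring whose carbon C9 is bound to O1, then O1 bound to C4, and C4, which carries one hydrogen, double-bonded to N3. To a synthetic chemist, each starting material is an imidate of formic acid, with a phenoxy group on the imine carbon. The reacting atoms are C9, O1, C4 and N3, and the rest of the phenyl ring comes through intact.

The bond changes are the same in both reactions. C9-N3 forms and C9-O1 breaks, which takes the phenyl ring off oxygen and puts it on nitrogen. In the same step, O1-C4 rises to a double bond and C4-N3 drops to a single bond.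

The one group that differs stands on N3. That atom takes the new bond, so the changed group sits directly on a reacting atom. In the cyclopentyl member it is a saturated five-membered ring, joined to N3 through one ring carbon. In the 2-fluorophenyl member it is a benzene ring joined to N3 through one ring carbon, with fluorine on the neighbouring ring carbon, three bonds from N3.

Each product is a formamide, with N3 bound to C4, to C9 and to its original group. The nitrogen of the cyclopentyl member's product carries phenyl and cyclopentyl; that of the 2-fluorophenyl member's product carries phenyl and 2-fluorophenyl.

At 1.0 kcal/mol or less a gap counts as too close to call; both media use one set of geometries, optimised in the gas phase; the barriers are given in electronic energy, all of them at B3LYP-D3(BJ)/def2-SVP; both members' barriers are counted from the reactant at its lowest located minimum.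

In the gas phase the calculation gives 43.7 kcal/mol for the cyclopentyl member and 43.1 kcal/mol for the 2-fluorophenyl member; with 0.6 kcal/mol between the two, the barriers are too close to call.

In a conductor-like polarizable continuum model of acetonitrile the barrier is 41.1 kcal/mol for the cyclopentyl member and 42.5 kcal/mol for the 2-fluorophenyl member: the cyclopentyl member has the lower barrier, by 1.4 kcal/mol.

Going from the gas phase to the conductor-like model of acetonitrile, the barrier of the cyclopentyl member moves by -2.6 kcal/mol, that of the 2-fluorophenyl member by -0.6 kcal/mol; taken as the 2-fluorophenyl member's barrier less the cyclopentyl member's, the gap is -0.6 kcal/mol in the gas phase and +1.4 kcal/mol in the conductor-like model of acetonitrile, a move of 2.0 kcal/mol.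

With 178 pairs of 132 reactions of this class counted, by size, the median move is 2.1 kcal/mol for a barrier and 0.7 kcal/mol for a gap, and eight gaps of ten move by 1.6 kcal/mol or less; of the 99 pairs whose gap is called in the gas phase, the order in the conductor-like model of acetonitrile is the same in 77, the reverse in none and too close to call in 22; this pair is among those counted.

Turning to a further pair of the class, the gap in the conductor-like model of acetonitrile is estimated as the gap in the gas phase, plus or minus 1.6 kcal/mol in eight cases of ten; a single barrier is another matter: its median move, 2.1 kcal/mol, is at least twice the gap's, 0.7 kcal/mol; how true the continuum model is lies outside these numbers.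

For this pair the gap's move is 2.0 kcal/mol: beyond the 1.6 kcal/mol that covers eight cases of ten; the order of the two is too close to call in the gas phase and called in the conductor-like model of acetonitrile, with the cyclopentyl member the lower.

How often such an estimate holds was counted on some computed cases of the class; for further cases it may hold less often.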